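How high is the barrier for this ring closure on gold? The answer begins at the drawing.

`[Au+:2]<-1(<-[C:4](C)#[C:3]1c1cc(/C=C/C(N(Cc2n(C)c3c(c2)cccc3)C)=O)ccc1[NH2:5])<-[C:1]1N(c2c(C)cccc2C)C=CN1c1c(cccc1C)C>>[Au:2](<-[C:1]1N(C=CN1c1c(C)cccc1C)c1c(C)cccc1C)[C:3]1=[C:4](C)[NH2+:5]c2ccc(cc12)/C=C/C(N(Cc1cc2ccccc2n1C)C)=O`

What happens here is the attack of an ortho heteroatom on an aryl alkyne bound to gold. In the starting complex Au2 bears a dixylyl imidazolylidene carbene. The same gold holds C3 and C4 side-on, C3 carries the aryl ring, C4 a methyl group, and N5 is the amino nitrogen on the neighbouring ring carbon. Para to N5 the ring bears an alkenyl amide whose nitrogen carries a methyl group and a methylindolylmethyl group. The neural network potential OrbMol v2 gave both geometries and energies. As the drawing has it, C4-N5 forms while Au2-C4 breaks. In the end form a five-membered ring holds C3, C4 and N5, with Au2 on C3. This is a single step of the cycle, from a complex taken as already formed. The whole is a cation with one charge, computed without a counterion.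

The forecaster saw the structures, the type of step, the method and a remark on the start, and no number. The forecaster reasoned that the gold cation held the alkyne side-on with the carbene opposite, and that the xylyl rings shielded the metal but lay too far from the aniline nitrogen to matter for the closure. It took the gold to slip towards C3 as N5 approached C4, ending in a sigma vinyl bond, with the methyl on C4 helping to carry positive charge at the price of a little crowding. The main cost, in its view, was geometric: the five-membered closure had to bend the alkyne, and the nitrogen lone pair had to twist out of conjugation with the ring, while the styryl amide para to the nitrogen took away a little nucleophilicity. With nothing present to take a proton, N5 stayed a bare ammonium and the aromatic pyrrole stabilisation was given up, which it thought the strong gold-vinyl bond and the loss of the triple bond would pay back. It therefore settled on a moderate barrier and mild exothermicity. It pictured a saddle late in bending yet still long in the forming bond, as nitrogen attack on a cationic complex is polar, with Au2-C4 already stretched well past its bound length.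

OrbMol v2 was fitted to ωB97M-V/def2-TZVPD, and a small network taught at that level on like steps corrected the electronic energies. The opening question now has its answer. Values are gas-phase electronic energy, counted from the starting minimum. The step takes a climb of 18.2 kcal/mol to the saddle point. The path started from one initial conformer. On the barrier the forecaster said 15.0 kcal/mol, which is 3.2 kcal/mol too low. The end lies 1.7 kcal/mol below the start, which leaves an activation barrier of 19.9 kcal/mol for the way back. Zero-point energy is left out of the electronic energies. The guess for the end minus the start, -6.0 kcal/mol, was 4.3 kcal/mol too low.

The angle Au2-C3-C4 is 73° in the reactant form, 106° in the transition structure and 129° in the product form, and C3-C4 runs from 1.23 Å through 1.26 Å at the transition state to 1.33 Å. Au2-C3 reads 2.08 Å in the transition state, against 2.28 Å in the reactant form and 2.04 Å in the product form, while Au2-C1 is 2.03 Å in the transition structure, against 2.02 Å in the reactant form and 2.04 Å in the product form. The angle C1-Au2-C3 goes from 176° in the transition structure to 175° in the product form. C4-N5 is 2.29 Å in the transition state and 1.52 Å in the product form. The forecast of 2.00 Å for C4-N5 in the transition state turned out 0.29 Å too short. Au2-C4 runs from 2.25 Å in the reactant form to 2.71 Å at the transition state and to 3.06 Å in the product form. On Au2-C4 in the transition structure the forecaster named 2.75 Å, which is 0.04 Å too long.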